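For the four paths open to `c1ccc(-c2ccco2)cc1` and `O=CCF`, state how they differ, how high each barrier is and what goes with the barrier.

In `c1ccc(-[c:3]2o[cH:6][cH:1][cH:8]2)cc1` the phenyl group sits on C3, next to the ring oxygen, and C6, on the opposite side of that oxygen, bears a hydrogen. C8 stands beside C3, and C1 stands beside C6. In `FC[CH:5]=[O:4]` the carbonyl carbon C5 bears a hydrogen and the fluoromethyl group, and O4 is the carbonyl oxygen. The two ring carbons C3 and C6 meet the two ends of the carbonyl group, and they can pair with them in two ways.

The meta paths pair C6 with C5 and C3 with O4, as in the endo meta path `c1ccc(-[c:3]2o[cH:6][cH:1][cH:8]2)cc1.FC[CH:5]=[O:4]>>FC[C@@H:5]1[C@H:6]2O[C@:3](c3ccccc3)([CH:8]=[CH:1]2)[O:4]1`: C6-C5 and C3-O4 form. The ortho paths pair C3 with C5 and C6 with O4, as in the exo ortho path `c1ccc(-[c:3]2o[cH:6][cH:1][cH:8]2)cc1.FC[CH:5]=[O:4]>>FC[C@@H:5]1[C@:3]2(c3ccccc3)O[C@@H:6]([CH:1]=[CH:8]2)[O:4]1`: C3-C5 and C6-O4 form. Each pairing has an endo and an exo path, and these two lead to products of distinct configuration. Whichever pairing is taken, C1-C8 rises to a double bond, and C6-C1, C8-C3 and C5-O4 each drop to a single bond. At each transition state the reacting atoms form a ring of six atoms.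

How far has each new bond come on each path? In what follows, the bond orders are of Wiberg's kind, in the IAO basis and the charges are IAO charges, at B3LYP-D3(BJ)/def2-SVP. Taking the paths in turn, C6-C5 has covered 71% of the way to its product bond order at the transition state of the endo meta path, and C3-O4 has covered 38% of the way to its product bond order. Turning to the ortho pairing, C3-C5 has covered 60% of the way to its product bond order at the transition state of the exo ortho path, and C6-O4 has covered 46% of the way to its product bond order. Back in the meta pairing, C6-C5 has covered 70% of the way to its product bond order at the transition state of the exo meta path, and C3-O4 has covered 36% of the way to its product bond order. For the remaining ortho case, C3-C5 has covered 60% of the way to its product bond order at the transition state of the endo ortho path, and C6-O4 has covered 48% of the way to its product bond order.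

How high is each barrier? Here, unless the sentence names something else, read every energy as electronic energy at ωB97M-V/def2-TZVP on geometries from B3LYP-D3(BJ)/def2-SVP in the gas phase and every barrier as measured from the separated molecules. In rising order of the barrier in electronic energy above the separated molecules at ωB97M-V/def2-TZVP//B3LYP-D3(BJ)/def2-SVP in the gas phase: the exo meta path, 19.5 kcal/mol, and the endo meta path, 19.6 kcal/mol, about the same; the endo ortho path, 22.3 kcal/mol, and the exo ortho path, 23.3 kcal/mol, about the same. Within the meta pairing, the barrier in electronic energy above the separated molecules at ωB97M-V/def2-TZVP//B3LYP-D3(BJ)/def2-SVP in the gas phase of the endo meta path and that of the exo meta path lie 0.1 kcal/mol apart, which counts as about the same. The exo meta path and the endo meta path lie too close to name a winner. Across the two pairings, the barrier in electronic energy above the separated molecules at ωB97M-V/def2-TZVP//B3LYP-D3(BJ)/def2-SVP in the gas phase of the exo meta path lies 2.8 kcal/mol below that of the endo ortho path. Beside the exo ortho path, the barrier in electronic energy above the separated molecules at ωB97M-V/def2-TZVP//B3LYP-D3(BJ)/def2-SVP in the gas phase of the exo ortho path lies 3.8 kcal/mol above that of the exo meta path.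

What sets the transition states apart? Set the two meta structures beside each other and ask which new bond stands where. C6-C5 is further along than C3-O4 at the transition state of the endo meta path, and at the transition state of the exo meta path, C3-O4 is less advanced than C6-C5. Along the reaction path, the transition state is central in all four paths.

O4 enters a new bond on every path, to C3 in the meta pairing and to C6 in the ortho pairing. The next thing to compare is the charge it carries. In rising order of the charge on O4 at the transition state: the endo meta path, -0.52 e, and the exo meta path, -0.52 e, about the same; the endo ortho path, -0.47 e, and the exo ortho path, -0.47 e, about the same. Does the charge on O4 at the transition state go along with the barrier here? Among the four paths, in every pair that differs in both, the lower barrier in electronic energy above the separated molecules at ωB97M-V/def2-TZVP//B3LYP-D3(BJ)/def2-SVP in the gas phase goes with the more negative charge on O4 at the transition state.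

Now the reaction energies. The product `FC[C@H]1O[C@]2(c3ccccc3)C=C[C@H]1O2` comes with a reaction energy of -0.7 kcal/mol in electronic energy between the separate, relaxed molecules of the two sides at ωB97M-V/def2-TZVP//B3LYP-D3(BJ)/def2-SVP in the gas phase on the exo meta path. The product `FC[C@H]1O[C@@]2(c3ccccc3)C=C[C@@H]1O2` comes with a reaction energy of 0.7 kcal/mol in electronic energy between the separate, relaxed molecules of the two sides at ωB97M-V/def2-TZVP//B3LYP-D3(BJ)/def2-SVP in the gas phase on the endo meta path. The product `FC[C@H]1O[C@@H]2C=C[C@@]1(c1ccccc1)O2` comes with a reaction energy of 0.8 kcal/mol in electronic energy between the separate, relaxed molecules of the two sides at ωB97M-V/def2-TZVP//B3LYP-D3(BJ)/def2-SVP in the gas phase on the exo ortho path. The product `FC[C@@H]1O[C@@H]2C=C[C@@]1(c1ccccc1)O2` comes with a reaction energy of 1.8 kcal/mol in electronic energy between the separate, relaxed molecules of the two sides at ωB97M-V/def2-TZVP//B3LYP-D3(BJ)/def2-SVP in the gas phase on the endo ortho path. Does the reaction energy go along with the barrier here? Among the four paths, in every pair that differs in both, the lower barrier in electronic energy above the separated molecules at ωB97M-V/def2-TZVP//B3LYP-D3(BJ)/def2-SVP in the gas phase goes with the lower reaction energy between the separate, relaxed molecules of the two sides; in one further pair the barrier differs though the reaction energy does not.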